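Bonds to make and break in `FC(F)(F)[C:6]#[N+:4][O-:5].O=S(=O)(c1ccc(Cl)cc1)[C:9]#[N:1]>>O=S(=O)(c1ccc(Cl)cc1)[c:9]1[o:5][n:4][c:6](C(F)(F)F)[n:1]1`: C6-N1 and O5-C9 form, and no bond breaks outright. The step drawn here, read from left to right, is a 1,3-dipolar cycloaddition of a nitrile oxide to a nitrile.

Take the nitrile oxide first, `[O-:5][N+:4]#[C:6]C(F)(F)F`, which is trifluoroacetonitrile oxide. Its reacting chain runs C6, N4, O5: C6 is triple-bonded to N4, N4 is single-bonded to O5, and the formal charges are plus on N4 and minus on O5. C6 carries the trifluoromethyl group as its one substituent.

The partner, `[N:1]#[C:9]S(=O)(=O)c1ccc(Cl)cc1`, is para-chlorobenzenesulfonyl cyanide. Its cyano group is C9 triple-bonded to N1, and C9 is attached to a sulfonyl sulfur. That sulfur holds two oxo oxygens and a benzene ring with a chlorine para to the sulfur. The benzene ring, the chlorine and the three fluorines stand outside the list of bonds that change.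

Now the pairing of the ends. The carbon end of the nitrile oxide, C6, bonds to the nitrogen of the cyano group, N1. The oxygen end, O5, bonds to the cyano carbon, C9, the atom that carries the sulfonyl group. Written with alternating bonds in the new ring, C6-N4 drops from a triple to a double bond, and N1-C9 does the same. N4-O5 is drawn single on both sides of the arrow. The formal charges on N4 and O5 are gone on the product side. At the saddle point the reacting atoms form a ring of five atoms.

New in `O=S(=O)(c1ccc(Cl)cc1)[c:9]1[n:1][c:6](C(F)(F)F)[n:4][o:5]1` is a five-membered ring: the nitrile oxide supplies three of its atoms and the cyano group supplies two, with the sulfonyl group on C9 and the trifluoromethyl group on C6.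

Counted from the separated molecules; in this class two molecules meet at the saddle point; all at B3LYP-D3(BJ)/def2-SVP, geometries and harmonic frequencies too, as ideal gases at 298.15 K and 1 atm each. From electronic to Gibbs free energy a barrier adds three changes: zero-point energy, thermal enthalpy, and entropy times minus the temperature. 8.0 kcal/mol in electronic energy, 22.2 kcal/mol in free energy: a correction of +14.2 kcal/mol. Two molecules become one unit at the saddle point, so free motion turns into vibration: the entropy term alone comes to +14.0 kcal/mol. Four in five of 56 counted reactions of the class show a correction from +11.7 kcal/mol to +13.6 kcal/mol, median +12.7 kcal/mol; here it lies over that range. Among these reactions a correction of +12.7 kcal/mol brought the electronic barrier to the one in free energy, within a margin of 1.0 kcal/mol, in at least four cases in five. For this reaction the sum is 20.7 kcal/mol, the computed barrier 22.2 kcal/mol: a gap of 1.5 kcal/mol, outside the margin.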